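Let me look at what is drawn. One partner is nitrous oxide, `[N-:7]=[N+:1]=[O:2]`. Its two ends are N7 and O2, and N1 sits between them. The other partner is the alkene `C/[CH:4]=[CH:6]/C1CCCC1`. C4 bears a methyl group. C6 bears a cyclopentyl group. Each of these two carbons also bears one hydrogen. The double bond is drawn trans. The alkene has two different ends. Nitrous oxide has two different ends as well. That makes two ways to join them, and I write both down.

Path 2 is `[N-:7]=[N+:1]=[O:2].C/[CH:4]=[CH:6]/C1CCCC1>>C[C@H:4]1[N:7]=[N:1][O:2][C@@H:6]1C1CCCC1`. Here O2 goes to C6 and N7 goes to C4. O2-C6 and N7-C4 are the new bonds. Path 1 is `[N-:7]=[N+:1]=[O:2].C/[CH:4]=[CH:6]/C1CCCC1>>C[C@@H:4]1[O:2][N:1]=[N:7][C@H:6]1C1CCCC1`. Here the ends swap. O2-C4 and N7-C6 are the new bonds. Each path forms two bonds. Each product holds a ring of five atoms: C4, C6, O2, N1 and N7. The C4-C6 bond drops to a single bond on both paths. The O2-N1 bond drops to a single bond as well. In path 2 the oxygen lands on the cyclopentyl carbon. In path 1 it lands on the methyl carbon.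

Before any number, I set down what a forecaster expected from these structures. The forecaster reasoned that the filled orbital of the alkene would feed the empty orbital of nitrous oxide. It reasoned that this empty orbital would sit mainly on the terminal nitrogen. The forecaster judged that the nitrogen-carbon bond would be the more advanced one. The carbon awaiting the oxygen should then carry a partial positive charge. A cyclopentyl group should support that charge better than a methyl group. The forecaster inferred that the oxygen should go to C6. The forecaster argued that the cyclopentyl group would also be better tolerated at the end of the long, loosely formed bond. The forecaster expected that path 2 would have the lower barrier.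

What follows is electronic energy at ωB97M-V/def2-TZVP on geometries from B3LYP-D3(BJ)/def2-SVP in the gas phase, with each barrier counted from the separated molecules, wherever nothing else is named. On the two barriers, the blind forecast that path 2 would have the lower barrier does not hold: the barrier in electronic energy above the separated molecules at ωB97M-V/def2-TZVP//B3LYP-D3(BJ)/def2-SVP in the gas phase on path 1, 28.4 kcal/mol, and that on path 2, 28.1 kcal/mol, are about the same.

I note that and move to the structures behind those barriers. On both paths the reacting atoms form a ring of five atoms at the transition state. I take path 1 first. The optimised structure has 2.11 Å for O2-C4 and 2.03 Å for N7-C6 at the transition state of path 1. Turning to the other saddle point, I read 2.13 Å for O2-C6 and 2.02 Å for N7-C4 at the transition state of path 2.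

Back to the gap between the two barriers. The barrier in electronic energy above the separated molecules at ωB97M-V/def2-TZVP//B3LYP-D3(BJ)/def2-SVP in the gas phase of path 2 and that of path 1 lie 0.3 kcal/mol apart, which counts as about the same. I commit to this much: path 2 and path 1 lie too close to name a winner.

Now I turn to the changing bonds. The bond orders are of Wiberg's kind, in the IAO basis, at B3LYP-D3(BJ)/def2-SVP. I start with where each saddle point stands on its path. The transition state is early in both paths. Setting the paths side by side, the two paths are about the same in the mean share of their change in bond order that the two forming bonds have made and the synchronicity, all at the transition state.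

That leaves the two products. The reaction energy in electronic energy between the separate, relaxed molecules of the two sides at ωB97M-V/def2-TZVP//B3LYP-D3(BJ)/def2-SVP in the gas phase on path 1, -14.6 kcal/mol, and that on path 2, -14.7 kcal/mol, are about the same.

One last pair of barriers. The barrier in electronic energy above the separated molecules at B3LYP-D3(BJ)/def2-SVP in the gas phase on path 1, 22.8 kcal/mol, and that on path 2, 22.3 kcal/mol, are about the same.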